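`FC(F)(F)[C:8]([CH:3]=[C:7]=[O:6])=[O:4].C[Si](C)(C)[C:10]#[CH:2]`

As drawn, a trifluoromethyl group sits on C8 and a trimethylsilyl group sits on C10: `FC(F)(F)[C:8]([CH:3]=[C:7]=[O:6])=[O:4].C[Si](C)(C)[C:10]#[CH:2]>>C[Si](C)(C)[c:10]1[c:7](=[O:6])[cH:3][c:8](C(F)(F)F)[o:4][cH:2]1`. As drawn, from left to right, this step is a [4+2] cycloaddition of an alpha-oxoketene with an alkyne to a 4H-pyran-4-one.

Notes on the left-hand molecule, `[O:6]=[C:7]=[CH:3][C:8](=[O:4])C(F)(F)F`: it is a short chain. The trifluoromethyl carbon comes at one end, then C8 with its carbonyl oxygen O4, then C3 with one hydrogen, then the ketene carbon C7, which has double bonds to C3 and to O6. The atoms O4, C8, C3 and C7 make up the four-atom component. The partner, `[CH:2]#[C:10][Si](C)(C)C`, is a terminal alkyne: C2 bears one hydrogen, C10 bears the silicon of the trimethylsilyl group, and these two carbons make up the two-atom component.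

Keep straight which end goes where. Two bonds form: O4-C2 joins the carbonyl oxygen to the hydrogen-bearing alkyne carbon, and C7-C10 joins the ketene carbon to the silyl-bearing alkyne carbon. No bond breaks, and every atom of both molecules ends up in the product. Inside the chain, O4-C8 drops to a single bond, C3-C7 drops to a single bond, and C8-C3 rises to a double bond. The triple bond C2-C10 of the alkyne is drawn as a double bond in the product.

The product, `C[Si](C)(C)[c:10]1[cH:2][o:4][c:8](C(F)(F)F)[cH:3][c:7]1=[O:6]`, has a new six-membered ring with one oxygen in it. O4 is now the ring oxygen between C8 and C2, and C7 is a ring carbonyl carbon bearing O6, with the trimethylsilyl group on the neighbouring C10.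

Gas phase, electronic energies, barriers from the separated molecules; the geometries come from B3LYP-D3(BJ)/def2-SVP. The barrier of this step: 17.7 kcal/mol at M06-2X/def2-TZVP; 17.4 kcal/mol at ωB97M-V/def2-TZVP; the move, -0.3 kcal/mol. Eight of ten of the 47 steps of its class computed alike show a move between -1.6 kcal/mol and -0.2 kcal/mol, with a median of -0.8 kcal/mol: this step lies inside that span. For a next step of this class computed alike: add the class's median to the barrier at M06-2X/def2-TZVP and allow for 0.8 kcal/mol: so near the sum came to the barrier at ωB97M-V/def2-TZVP in eight of ten or more of these steps. For this step the sum is 16.9 kcal/mol and the barrier at ωB97M-V/def2-TZVP 17.4 kcal/mol: 0.5 kcal/mol apart, within the allowance.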